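`C/[N+:8]([O-:6])=[CH:7]/c1ccc(F)cc1.C/[CH:2]=[CH:3]/C=O`

The bonds of this step change in a ring of five reacting atoms at the saddle point, O6, N8, C7, C2 and C3, and the reaction as drawn is `C/[N+:8]([O-:6])=[CH:7]/c1ccc(F)cc1.C/[CH:2]=[CH:3]/C=O>>C[N:8]1[O:6][C@H:3](C=O)[C@@H:2](C)[C@H:7]1c1ccc(F)cc1`. The step drawn here, read from left to right, is a 1,3-dipolar cycloaddition of a nitrone to an alkene. The nitrone, `C/[N+:8]([O-:6])=[CH:7]/c1ccc(F)cc1`, carries a formal positive charge on N8 and a formal negative charge on O6. N8 bears a methyl group, a single bond to O6 and a double bond to C7. C7 bears one hydrogen and a para-fluorophenyl group. The alkene, `C/[CH:2]=[CH:3]/C=O`, has its double bond between C2 and C3. C2 bears a methyl group and one hydrogen, and C3 bears a formyl group and one hydrogen. The saddle point is endo, with the formyl group as the reference group on the alkene, and s-cis. Two bonds form: C7-C2 joins the aryl-bearing carbon of the nitrone to the methyl-bearing carbon of the alkene, and O6-C3 joins the nitrone oxygen to the formyl-bearing carbon. C7-N8 drops to a single bond, and C2-C3 drops to a single bond. New in the product, `C[C@H:2]1[C@@H:7](c2ccc(F)cc2)[N:8](C)[O:6][C@@H:3]1C=O`, is a saturated ring closed through O6, C3, C2, C7 and N8. N8 and O6 carry no formal charge there, O6 now has single bonds to N8 and C3, and C7, C2 and C3 are each now a stereocentre, with the configurations as drawn. Both barriers count from the separated molecules, at B3LYP-D3(BJ)/def2-SVP, with geometries and harmonic frequencies of that level, as ideal gases at 298.15 K and 1 atm each; in this class two molecules meet at the saddle point. Zero-point energy, thermal enthalpy and entropy all change on the way up; the first two changes, and minus the temperature times the third, make the electronic barrier a free energy of activation. For this step the calculation gives 9.1 kcal/mol in electronic energy and 24.1 kcal/mol in free energy: its correction is +15.0 kcal/mol. Taken alone the entropy term amounts to +14.1 kcal/mol; joining two freely moving molecules into one unit at the saddle point trades translation and rotation for vibration. +14.6 kcal/mol is the median correction over 318 of the class's steps, and +13.6 kcal/mol to +15.5 kcal/mol holds four in five of them; the step told here lies inside that range. An estimate for a further step of the class: its electronic barrier and 14.6 kcal/mol on top, give or take 1.0 kcal/mol; at least four counted steps in five bear that out. For this step the sum is 23.7 kcal/mol, the computed barrier 24.1 kcal/mol: a gap of 0.4 kcal/mol, inside the margin.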